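In `CC[C:7]#[N+:8][S-:4].CC(C)N(C)[C:3]#[N:5]>>CC[c:7]1[n:8][s:4][c:3](N(C)C(C)C)[n:5]1`, the bonds to be made are C7-N5 and S4-C3. No bond is drawn as breaking: C7-N8 and N5-C3, both triple on the left, stay in the product ring. The two new bonds close a five-membered ring.

The step drawn here, read from left to right, is a 1,3-dipolar cycloaddition of a nitrile sulfide to a cyano group. Partner A is `CC[C:7]#[N+:8][S-:4]`, which bears S4, C7 and N8, and partner B is `CC(C)N(C)[C:3]#[N:5]`, which bears C3 and N5. An ethyl group sits on C7, and C3 carries a nitrogen bearing a methyl and an isopropyl group. What stays open from the drawing alone is the course of the path. Does it pass through an intermediate? How far has each new bond come at the transition state? Which frontier orbital pair lies closer, and what happens to the charges on the reacting atoms? How high is the climb, and where does the step end?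

On the first point, the path runs in one stage. The saddle point has a single imaginary frequency of 320i cm-1, and of the stretching of the two forming bonds in the imaginary mode, C7-N5 makes up 73%. The optimised structure has lengths of 2.07 Å for C7-N5 and 2.78 Å for S4-C3 at the transition state. In the ring at the end of the path, the calculation has C7-N5 measuring 1.37 Å at the product end of the path and S4-C3 measuring 1.77 Å.

How far has each bond come in terms of bonding? For this question, by bond order is meant the Wiberg bond order in the IAO basis, by charge the IAO charge. The bond order of C7-N5 at the transition state, 0.28, is larger than that of S4-C3, 0.20. As a share of the change, C7-N5 has covered 22% of the way to its product bond order at the transition state, and S4-C3 has covered 19% of the way to its product bond order. At the transition state, C7-N5 and S4-C3 are about equally far along. Inside the partners stand C7-N8 with a bond order of 2.25 at the transition state and N5-C3 with a bond order of 2.44. On average the two forming bonds stand at 20% of their change in bond order, and this is an early transition state.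

Now the electrons. The level is B3LYP-D3(BJ)/def2-SVP in the gas phase, the energies are given in electronic energy and a barrier is counted from the complex of the two partners, unless something else is named. Of the two frontier pairings, the gap from the HOMO of partner B to the LUMO of partner A, 6.3 eV, is smaller than the gap from the HOMO of partner A to the LUMO of partner B, 6.6 eV. Partner A has S4 with a charge of -0.17 e at the reactant end of the path and S4 with a charge of -0.11 e at the transition state. Partner B has N5 with a charge of -0.36 e at the reactant end of the path and N5 with a charge of -0.37 e at the transition state.

That leaves the energies of the path. The climb to the saddle point comes out as a 14.5 kcal/mol barrier in electronic energy above the complex of the two partners at B3LYP-D3(BJ)/def2-SVP in the gas phase. The step ends with a -45.8 kcal/mol reaction energy in electronic energy between the minima at the two ends of the path at B3LYP-D3(BJ)/def2-SVP in the gas phase.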